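In `CC(C)/[CH:3]=[S+:8]/[O-:9].C[CH:6]=[CH2:2]>>CC(C)[C@H:3]1[S:8][O:9][C@@H:6](C)[CH2:2]1`, an isopropyl group sits on C3, which also carries one hydrogen and is joined by a double bond to S8. O9 hangs on S8, and as drawn S8 bears a formal positive charge and O9 a formal negative one. In the alkene, a methyl group sits on C6, and C2 is the methylene end with its two hydrogens. The chain C3, S8, O9 has two ends, and the alkene offers two carbons to them.

Which end of the chain meets which carbon? In the product, C3, the carbon with the isopropyl group, is bonded to the methylene carbon C2. O9 is bonded to C6, the carbon with the methyl group. The isopropyl and methyl groups thus stand on two ring carbons with C2 between them.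

Which bonds change? C3-C2 forms and O9-C6 forms, so two new bonds arise. C3-S8 drops to a single bond, and C2-C6 drops to a single bond. Every atom of both reactants stays in the product, and the formal charges on S8 and O9 are gone from it as drawn.

What ring results? The product is a ring of five atoms, running C3, S8, O9, C6, C2 and back to C3. Sulfur and oxygen stand next to each other in it, and C3 and C6 are stereocentres as drawn, each with one hydrogen and its own alkyl group.

What shape does the crossing take? At the saddle point the reacting atoms form a ring of five atoms, and the transition state is endo.

Each number in a solvent rests on single points at the gas-phase geometries, in electronic energy at B3LYP-D3(BJ)/def2-SVP, and is set against the gas phase; the barrier is counted from the complex of the two partners; up to 0.5 kcal/mol counts as about the same. The calculation gives this step a barrier of 13.4 kcal/mol in the gas phase. With the conductor-like model, acetonitrile raises the barrier by 0.5 kcal/mol; toluene raises it by 0.3 kcal/mol: both count as about the same as in the gas phase. With SMD, acetonitrile raises the barrier by 0.3 kcal/mol; toluene raises it by 0.2 kcal/mol: both count as about the same as in the gas phase. For each solvent the two continuum models, the conductor-like one and SMD, give barriers within 0.5 kcal/mol of each other.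

The charges are IAO charges. The labelled atoms are C3, S8 and O9 of the sulfur-bearing reactant and C2 and C6 of the alkene; at them C3-C2 and O9-C6 form, and C3-S8 and C2-C6 drop to a single bond. The labelled atoms bear 0.45 e less charge, whatever its sign, at the transition state than at the reactant end of the path. Of every 100 steps computed alike whose labelled atoms bear over 0.10 e less charge, signs aside, at the transition state, acetonitrile in the conductor-like model lowers the barrier in 31, leaves it about the same in 35 and raises it in 34: this step is one of the 35 with about the same barrier; in SMD acetonitrile leaves this step's barrier about the same. The def2-SVP basis is too small for the bonds of oxidised sulfur. B3LYP-D3(BJ)/def2-SVP puts this step's gas-phase barrier too low: on the same geometries ωB97M-V/def2-TZVP gives 21.2 kcal/mol.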